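Start with what sits where in `C[C@@H:5]1[CH:9]=[C:1](C(F)(F)F)[CH2:8][O:6][C:7]1=O`. It is a six-membered lactone with the ring atoms C5, C9, C1, C8, O6 and C7. C7 is the carbonyl carbon of the ester group, bonded to the ring oxygen O6 and to C5. C5 carries a methyl group and one hydrogen, and it is a stereocentre. C9 carries one hydrogen and is double-bonded to C1. C1 carries the trifluoromethyl group. C8 is a methylene carbon between C1 and O6.

Two ring bonds go: C5-C7 breaks and C8-O6 breaks. C7 leaves with both its oxygens as carbon dioxide, `O=[C:7]=[O:6]`, and O6-C7 rises to a double bond. The other four ring carbons make a diene: C5-C9 rises to a double bond, C1-C8 rises to a double bond, and C9-C1 drops to a single bond.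

The bonds are the same on both paths, and only the geometry of the new C5-C9 double bond differs. The E-alkene path, `C[C@@H:5]1[CH:9]=[C:1](C(F)(F)F)[CH2:8][O:6][C:7]1=O>>C/[CH:5]=[CH:9]/[C:1](C(F)(F)F)=[CH2:8].O=[C:7]=[O:6]`, gives `[CH2:8]=[C:1](/[CH:9]=[CH:5]/C)C(F)(F)F`, with the methyl group trans to C1 across C5-C9. The Z-alkene path, `C[C@@H:5]1[CH:9]=[C:1](C(F)(F)F)[CH2:8][O:6][C:7]1=O>>C/[CH:5]=[CH:9]\[C:1](C(F)(F)F)=[CH2:8].O=[C:7]=[O:6]`, gives `[CH2:8]=[C:1](/[CH:9]=[CH:5]\C)C(F)(F)F`, with the methyl group cis to C1.

The forecaster reasoned that the two substituents on C5 would swing toward the plane of the new double bond. It mistakenly supposed that the methyl group would point at C1 on the way to the Z-alkene and would press against the trifluoromethyl group there; in fact the methyl swings inward toward C8, while the ring holds the trifluoromethyl group outward. On the way to the E-alkene, in the forecaster's picture, the methyl would point away from that group. The forecaster expected that the E-alkene diene would be the more stable product. It thought that product and transition state should pull in the same direction. The forecaster expected that the E-alkene path would have the lower barrier. It reasoned from the supposed clash that the trifluoromethyl group would amplify the gap beyond what a methyl against a hydrogen should give.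

Barriers are counted from the reactant at its lowest located minimum; unless something else is named they are given in electronic energy, in the gas phase, at ωB97M-V/def2-TZVP//B3LYP-D3(BJ)/def2-SVP. The blind forecast that the E-alkene path would have the lower barrier holds: the barrier in electronic energy above the reactant at its lowest located minimum at ωB97M-V/def2-TZVP//B3LYP-D3(BJ)/def2-SVP in the gas phase on the E-alkene path, 45.4 kcal/mol, is lower than that on the Z-alkene path, 52.5 kcal/mol. The blind forecast of 3.0 kcal/mol for the gap by which the E-alkene path would lie below the other, both barriers taken in electronic energy above the reactant at its lowest located minimum at ωB97M-V/def2-TZVP//B3LYP-D3(BJ)/def2-SVP in the gas phase, came out 4.1 kcal/mol too small.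

The E-alkene path is favoured over the Z-alkene path, of the paths computed: the barrier in electronic energy above the reactant at its lowest located minimum at ωB97M-V/def2-TZVP//B3LYP-D3(BJ)/def2-SVP in the gas phase of the E-alkene path lies 7.1 kcal/mol below that of the Z-alkene path.

Next question: how do the two breaking ring bonds stand at the saddle point? The charges are IAO charges and the bond orders are of Wiberg's kind, in the IAO basis, at B3LYP-D3(BJ)/def2-SVP. On position along the path, the transition state is central in both paths. Taking the paths one at a time, C8-O6 is further along than C5-C7 at the E-alkene transition state, and C8-O6 is further along than C5-C7 at the Z-alkene transition state. Put side by side, the two paths are about the same in the share of its change in bond order that C5-C7 has made, the share of its change in bond order that C8-O6 has made, the charge on C5, the charge on C8, the charge on O6 and the charge on C7, all at the transition state.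

Now the products of each path, the separated diene and carbon dioxide: the reaction energy in electronic energy between the separate, relaxed molecules of the two sides at ωB97M-V/def2-TZVP//B3LYP-D3(BJ)/def2-SVP in the gas phase on the Z-alkene path, 2.3 kcal/mol, is higher than that on the E-alkene path, 0.2 kcal/mol.

The barrier pair once more, for my later self to set beside the first: the barrier in electronic energy above the reactant at its lowest located minimum at B3LYP-D3(BJ)/def2-SVP in the gas phase on the E-alkene path, 40.2 kcal/mol, is lower than that on the Z-alkene path, 47.0 kcal/mol.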